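`O=[N+]([O-])/[CH:6]=[CH:4]/[CH:8]=[CH2:3].O=C(C(F)(F)F)[C:9]1=[CH:7]CCC1`

The ring in which the bonds change has six atoms, C3, C8, C4, C6, C7 and C9, and the reaction as drawn shows where they stand: `O=[N+]([O-])/[CH:6]=[CH:4]/[CH:8]=[CH2:3].O=C(C(F)(F)F)[C:9]1=[CH:7]CCC1>>O=C(C(F)(F)F)[C@@:9]12CCC[C@@H:7]1[C@@H:6]([N+](=O)[O-])[CH:4]=[CH:8][CH2:3]2`. C3, C8, C4 and C6 make up the chain that ends in the nitro group on C6. C9 and C7 are the double-bonded pair of the five-membered ring, and C9 also carries the carbonyl group with its trifluoromethyl group.

Which bonds change? C3-C9 forms and C6-C7 forms in the same step. C3-C8 drops to a single bond, C4-C6 drops to a single bond, C9-C7 drops to a single bond, and C8-C4 rises to a double bond. As drawn, from left to right, this step is a Diels-Alder reaction. The group on the reacting carbon of the ring sits under the diene's two inner atoms, and the ring that holds the reacting double bond points away from them.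

How high is the saddle point of this step, and from which zero is that height counted? The level is ωB97M-V/def2-TZVP//B3LYP-D3(BJ)/def2-SVP in the gas phase, the energies are given in electronic energy and a barrier is counted from the separated molecules, unless something else is named. For this step the calculation gives a barrier of 15.6 kcal/mol above the separated molecules, in electronic energy at ωB97M-V/def2-TZVP//B3LYP-D3(BJ)/def2-SVP in the gas phase.

What becomes of the number when the count starts elsewhere? The two molecules also meet in a complex, the minimum at the reactant end of the path. From that minimum the step has a barrier of 19.9 kcal/mol above the complex of the two partners, in electronic energy at ωB97M-V/def2-TZVP//B3LYP-D3(BJ)/def2-SVP in the gas phase.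

How far apart do the two zeros lie at the level of the geometries? Counted from the complex of the two partners the barrier in electronic energy at B3LYP-D3(BJ)/def2-SVP in the gas phase is 8.7 kcal/mol higher than counted from the separated molecules. Keep basis-set superposition in mind: with a double-zeta basis, partners that sit close use each other's basis functions, so the complex and the saddle point both come out a few kcal/mol too low relative to the separated molecules.

What does the level of theory do to the height, with the geometries held fixed? The barrier in electronic energy above the separated molecules in the gas phase, always with the saddle point and the minima on both sides as optimised at B3LYP-D3(BJ)/def2-SVP, comes to 7.7 kcal/mol at B3LYP-D3(BJ)/def2-SVP, 22.4 kcal/mol at B3LYP/6-31G(d), 15.6 kcal/mol at M06-2X/def2-TZVP, 6.2 kcal/mol at PBE0-D3(BJ)/def2-SVP and 15.6 kcal/mol at ωB97M-V/def2-TZVP. Three of these can be set against the level of the geometries. With B3LYP-D3(BJ)/def2-SVP as the reference, B3LYP/6-31G(d)//B3LYP-D3(BJ)/def2-SVP gives a barrier, counted from the separated molecules, that is 14.7 kcal/mol higher, in electronic energy in the gas phase. Next, with B3LYP-D3(BJ)/def2-SVP as the reference, M06-2X/def2-TZVP//B3LYP-D3(BJ)/def2-SVP gives a barrier, counted from the separated molecules, that is 7.9 kcal/mol higher, in electronic energy in the gas phase. Then, with B3LYP-D3(BJ)/def2-SVP as the reference, PBE0-D3(BJ)/def2-SVP//B3LYP-D3(BJ)/def2-SVP gives a barrier, counted from the separated molecules, that is 1.5 kcal/mol lower, in electronic energy in the gas phase.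

What does a continuum around the same structures add? Two solvents and two models are at hand. Going from the gas phase to a conductor-like polarizable continuum model of toluene at B3LYP-D3(BJ)/def2-SVP, in electronic energy, moves the barrier, counted from the separated molecules, by 0.6 kcal/mol: the two values count as about the same; going from the gas phase to the SMD (solvation model based on density) continuum model of toluene at B3LYP-D3(BJ)/def2-SVP, in electronic energy, raises the barrier, counted from the separated molecules, by 2.0 kcal/mol. For the other solvent, going from the gas phase to a conductor-like polarizable continuum model of acetonitrile at B3LYP-D3(BJ)/def2-SVP, in electronic energy, moves the barrier, counted from the separated molecules, by 1.0 kcal/mol: the two values count as about the same; going from the gas phase to the SMD (solvation model based on density) continuum model of acetonitrile at B3LYP-D3(BJ)/def2-SVP, in electronic energy, raises the barrier, counted from the separated molecules, by 1.1 kcal/mol.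

Where does the step lead? The path ends at the product `O=C(C(F)(F)F)[C@]12CC=C[C@H]([N+](=O)[O-])[C@H]1CCC2`. The step shows a reaction energy that comes to -34.4 kcal/mol between the minima at the two ends of the path, in electronic energy at ωB97M-V/def2-TZVP//B3LYP-D3(BJ)/def2-SVP in the gas phase. The path also shows a reaction energy that comes to -27.6 kcal/mol between the minima at the two ends of the path, in electronic energy at B3LYP-D3(BJ)/def2-SVP in the gas phase.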